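`N#CC[C:8]#[N+:5][S-:2].C/[N:3]=[CH:1]/CC(F)(F)F`

One group is swapped between these two reactions, and it is the group on C8: hydrogen in one member, cyanomethyl in the other. Everything else stays put, including the partner `C/N=C/CC(F)(F)F`. The cyanomethyl member runs `N#CC[C:8]#[N+:5][S-:2].C/[N:3]=[CH:1]/CC(F)(F)F>>C[N:3]1[C:8](CC#N)=[N:5][S:2][C@H:1]1CC(F)(F)F`, and the hydrogen member runs `[CH:8]#[N+:5][S-:2].C/[N:3]=[CH:1]/CC(F)(F)F>>C[N:3]1[CH:8]=[N:5][S:2][C@H:1]1CC(F)(F)F`.

Take the small partner of the cyanomethyl member, `N#CC[C:8]#[N+:5][S-:2]`. It is a chain of three atoms, C8, N5 and S2, with a formal positive charge on N5 and a formal negative charge on S2. The other partner, `C/[N:3]=[CH:1]/CC(F)(F)F`, has a double bond N3-C1, a methyl group on N3 and a chain ending in a trifluoromethyl group on C1. Two new bonds form, C8-N3 and S2-C1, and they close a ring. N3-C1 drops to a single bond. C8-N5 is drawn triple in the reactant and double in the product. The product `CN1C(CC#N)=NS[C@H]1CC(F)(F)F` has a ring of five atoms.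

The swapped group sits directly on C8, an atom that gains a bond in this step. That leaves plain questions for a synthetic chemist. What happens to the barrier? How far has the bond on the changed atom come at the transition state, and how far has the bond at the other end of the partner come? What charge does C8 carry there? Where does the step end?

Start with the barrier. For the energies, unless something else is named, an energy here is an electronic energy at ωB97M-V/def2-TZVP on geometries from B3LYP-D3(BJ)/def2-SVP in the gas phase, and a barrier is counted from the separated molecules. The calculation finds that going from the hydrogen member to the cyanomethyl member lowers the barrier in electronic energy above the separated molecules at ωB97M-V/def2-TZVP//B3LYP-D3(BJ)/def2-SVP in the gas phase by 5.1 kcal/mol, from 4.1 kcal/mol to -1.0 kcal/mol.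

Now put the two transition states side by side. For what follows, bond orders are Wiberg bond orders in the IAO basis and charges are IAO charges, at B3LYP-D3(BJ)/def2-SVP. In the calculation, the transition state is early in both members.

C8-N3 is the bond to ask about next, as it starts at the changed atom, and then S2-C1. Computed side by side, the two members are about the same in the share of its change in bond order that C8-N3 has made, the share of its change in bond order that S2-C1 has made, the charge on S2, the charge on N3 and the charge on C1, all at the transition state.

C8 itself remains. As for its computed charge, the charge on C8 at the transition state of the cyanomethyl member, 0.15 e, is more positive than that at the transition state of the hydrogen member, -0.01 e.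

Then comes the end of the step, with the ring closed. As computed, the reaction energy in electronic energy between the separate, relaxed molecules of the two sides at ωB97M-V/def2-TZVP//B3LYP-D3(BJ)/def2-SVP in the gas phase for the cyanomethyl member, -53.5 kcal/mol, is lower than that for the hydrogen member, -49.0 kcal/mol.

The method that built the geometries gives a pair of barriers of its own. The barrier in electronic energy above the separated molecules at B3LYP-D3(BJ)/def2-SVP in the gas phase for the hydrogen member, -0.2 kcal/mol, is higher than that for the cyanomethyl member, -5.8 kcal/mol.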